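`CC(C)(C)[N+:2](=[CH2:6])[O-:4].OC[C:9]#[CH:8]>>CC(C)(C)[N:2]1[CH2:6][CH:8]=[C:9](CO)[O:4]1`

`CC(C)(C)[N+:2](=[CH2:6])[O-:4].C[C:9]#[CH:8]>>CC(C)(C)[N:2]1[CH2:6][CH:8]=[C:9](C)[O:4]1`

Taken from left to right as drawn, the one reaction is a 1,3-dipolar cycloaddition of a nitrone to an alkyne and so is the other.

Same in the hydroxymethyl member and the methyl member: the left-hand side holds the nitrone `[CH2:6]=[N+:2]([O-:4])C(C)(C)C`, with a double bond C6-N2, O4 attached to N2, a formal plus charge on N2 and a formal minus charge on O4. Next to it stands a terminal alkyne with the triple bond C8-C9. The right-hand side of each member is one molecule, with a five-membered ring of N2, C6, C8, C9 and O4. That ring has two bonds the left-hand side lacks: C6-C8 and O4-C9. C6-N2 drops to a single bond. C8-C9, triple on the left, is double on the right. The formal charges on N2 and O4 are gone.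

The one changed group sits on C9: a hydroxymethyl group in the hydroxymethyl member, a methyl group in the methyl member. On the left-hand side it is attached directly to the alkyne carbon C9, an atom whose bonds change. On the right-hand side it is still attached directly to C9, now a ring carbon bearing the new bond to O4 and the double bond to C8. In the hydroxymethyl member, the hydroxyl oxygen sits on the group's carbon, one atom off C9.

The same structures, optimised at B3LYP-D3(BJ)/def2-SVP, are used for both kinds of energy, and the harmonic frequencies come from that level; reaction energies are ranked with their signs, the more negative being the lower, and not ranked at 1.0 kcal/mol or less apart; the four reaction energies are computed at B3LYP-D3(BJ)/def2-SVP for the gas phase; for both members the reaction energy is taken between the separate, relaxed molecules of the two sides, right-hand side less left-hand side; each free energy is that of ideal gases at 1 atm and 298.15 K; both reactions join two molecules into one; the entropy lost with the free motion of two molecules enters only the free energy, with a plus sign.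

In electronic energy the reaction energy of the hydroxymethyl member is -52.9 kcal/mol and that of the methyl member -49.6 kcal/mol, so that the hydroxymethyl member lies 3.3 kcal/mol lower.

For the reaction energy in free energy the calculation returns -35.3 kcal/mol for the hydroxymethyl member and -33.9 kcal/mol for the methyl member: the hydroxymethyl member is lower in reaction energy by 1.4 kcal/mol.

On paper, the methyl member's reaction forwards and the hydroxymethyl member's backwards add up to an exchange, whose energy is the methyl member's reaction energy less the hydroxymethyl member's.

The hydroxymethyl member's reaction energy shifts by +17.6 kcal/mol between electronic energy and free energy; the methyl member's shifts by +15.7 kcal/mol; the difference between the two changes by 1.9 kcal/mol, from +3.3 kcal/mol to +1.4 kcal/mol.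

In this class, where 299 pairs of 305 reactions are counted, by size, reaction energies shift by 16.8 kcal/mol in the median and differences change by 0.5 kcal/mol; eight in ten differences change by no more than 1.1 kcal/mol; 191 pairs can be ranked in electronic energy, and in free energy the ranking is unchanged in 175, reversed in none and lost, as too close, in 16; this pair is part of that count.

In the case of one more pair from this class, the difference in electronic energy serves as the estimate in free energy, to within 1.1 kcal/mol eight times out of ten; the lower member stays the lower in 175 of 191 pairs that can be ranked; single reaction energies are shifted at least twice as much, 16.8 kcal/mol against 0.5 kcal/mol in the median; the 1.1 kcal/mol reflects how the differences scatter, not how accurate the harmonic treatment is.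

This pair's own difference changes by 1.9 kcal/mol between the two settings, outside the rule's 1.1 kcal/mol; the ranking is the same both times: the hydroxymethyl member lies lower in electronic energy and in free energy.

How often such an estimate holds was counted on some computed cases of the class; for further cases it may hold less often.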